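Let us start with what is drawn. The diene is `CC[C:8]1=[CH:7][CH:3]=[CH:1]C1`, a five-membered ring whose diene unit runs from C8 through C7 and C3 to C1. C8 bears an ethyl group, and C1 bears only hydrogen. The partner is `O=C[C:9](Cl)=[CH2:6]`. Its C9 bears both a chlorine and the aldehyde group, and C6 is a plain methylene end. In the product `CC[C@@:8]12C[C@@H:1]([CH:3]=[CH:7]1)[C@:9](Cl)(C=O)[CH2:6]2` the new bonds are C8-C6 and C1-C9. C8-C7, C3-C1 and C6-C9 each drop to a single bond, and C7-C3 rises to a double bond. The reacting atoms form a ring of six at the transition state, which is exo and has the aldehyde carbonyl group s-cis to the reacting C6-C9 double bond.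

How high is the climb, judged from the drawing alone? The forecaster reasoned that the ring already fixes the diene in its reactive shape, so that no price would be paid for turning it. It thought that chlorine and aldehyde on C9 should pull electron density from the alkene and ease the addition. Against this, the forecaster argued that joining C1 to the substituted C9 would run against the polarisation by the ethyl group. It expected two new quaternary centres to add to the climb and to take something from the energy released.

Now we need a convention: barriers are counted from the separated molecules; unless something else is named they are given in electronic energy, in the gas phase, at ωB97M-V/def2-TZVP//B3LYP-D3(BJ)/def2-SVP. For this saddle point we write on the board a barrier of 10.2 kcal/mol in electronic energy above the separated molecules at ωB97M-V/def2-TZVP//B3LYP-D3(BJ)/def2-SVP in the gas phase. The blind forecast of 21.0 kcal/mol for the barrier in electronic energy above the separated molecules at ωB97M-V/def2-TZVP//B3LYP-D3(BJ)/def2-SVP in the gas phase was 10.8 kcal/mol too high. On the energy of the whole step, the blind forecast of -35.0 kcal/mol for the reaction energy in electronic energy between the separate, relaxed molecules of the two sides at ωB97M-V/def2-TZVP//B3LYP-D3(BJ)/def2-SVP in the gas phase was 3.3 kcal/mol too low.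

From where do we count? The two partners form a complex on the way, and starting from it the same saddle point shows a barrier of 15.8 kcal/mol in electronic energy above the complex of the two partners at ωB97M-V/def2-TZVP//B3LYP-D3(BJ)/def2-SVP in the gas phase.

Next we change the level and leave every geometry alone: keeping the structures of the saddle point and of the minima on both sides as B3LYP-D3(BJ)/def2-SVP gave them, the barrier in electronic energy above the separated molecules in the gas phase is 3.6 kcal/mol at B3LYP-D3(BJ)/def2-SVP, 7.1 kcal/mol at M06-2X/6-311+G(d,p), 4.3 kcal/mol at PBE0-D3(BJ)/def2-TZVP, 11.7 kcal/mol at ωB97X-D/def2-TZVP and 10.2 kcal/mol at ωB97M-V/def2-TZVP. Against the geometry's own level, in electronic energy in the gas phase, the change from B3LYP-D3(BJ)/def2-SVP to ωB97X-D/def2-TZVP//B3LYP-D3(BJ)/def2-SVP raises the barrier, counted from the separated molecules, by 8.1 kcal/mol. For another functional, in electronic energy in the gas phase, the change from B3LYP-D3(BJ)/def2-SVP to M06-2X/6-311+G(d,p)//B3LYP-D3(BJ)/def2-SVP raises the barrier, counted from the separated molecules, by 3.4 kcal/mol. And for the remaining one, in electronic energy in the gas phase, the change from B3LYP-D3(BJ)/def2-SVP to PBE0-D3(BJ)/def2-TZVP//B3LYP-D3(BJ)/def2-SVP moves the barrier, counted from the separated molecules, by 0.6 kcal/mol, which counts as about the same.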